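Two bonds have to be made in `CC[N:5]=[N+:1]=[N-:6].N#C[C:8]#[C:7]C#N>>CC[n:5]1[n:1][n:6][c:7](C#N)[c:8]1C#N`: N5-C8 and N6-C7. As drawn, no bond breaks: the step joins two molecules into one, and every atom of both stays in the product. The two new bonds link the ends of a chain of three nitrogens to the two ends of a carbon-carbon triple bond.

On the left stands `CC[N:5]=[N+:1]=[N-:6]`. Its nitrogen chain runs N5, N1, N6: N5 carries the ethyl group, N1 stands in the middle with the formal positive charge, and N6 is the terminal atom with the formal negative charge. Beside it stands `N#C[C:8]#[C:7]C#N`. Its centre is the triple bond C8-C7, and each of these two carbons bears a cyano group. On the right stands `CC[n:5]1[n:1][n:6][c:7](C#N)[c:8]1C#N`. The drawn product holds a five-membered ring of three nitrogens and two carbons. Read round that ring, the atoms run N5, N1, N6, C7, C8 and back to N5, so N5-C8 and N6-C7 are the two links that close it. The ethyl group stays on N5, and the cyano groups stay on C7 and C8. Each of N1-N6 and C8-C7 is present on the left and stays in the ring on the right.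

As drawn, from left to right, this step is a 1,3-dipolar cycloaddition of an azide to an alkyne.

Two things about this step lie beyond the drawing: the height of its barrier and the place of its transition state along the path. The path is followed here from the reactant end. Unless something else is named, an energy here is an electronic energy at B3LYP-D3(BJ)/def2-SVP in the gas phase and a barrier is counted from the complex of the two partners. By bond order is meant the Wiberg bond order in the IAO basis, by charge the IAO charge.

Where does the transition state lie? The transition state lies at 34% of the stretch of the path in which the bonds change. The atoms to look at are N5 and C8 on one side of the ring to be, N6 and C7 on the other: the point at 34% of the stretch of the path in which the bonds change has an electronic energy at B3LYP-D3(BJ)/def2-SVP in the gas phase of 15.5 kcal/mol above the complex of the two partners, with 2.07 Å for N5-C8 (bond order 0.32), 2.26 Å for N6-C7 (0.26).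

How high is the barrier? The calculation gives a barrier of 15.5 kcal/mol at B3LYP-D3(BJ)/def2-SVP in the gas phase, in electronic energy, above the complex of the two partners. Beside it stands a barrier of 17.1 kcal/mol at ωB97M-V/def2-TZVP//B3LYP-D3(BJ)/def2-SVP in the gas phase, in electronic energy, above the complex of the two partners.

How far have the two forming bonds come at the transition state? The two forming bonds have made 22% of their change in bond order at the transition state, on average: by that measure (under 40% early, over 60% late) it is early; where it lies on the way, in per cent of the stretch, is another measure. Along the path the bonds change in one stage.

Then N5-C8 and N6-C7 come into view again: the point at 98% of the stretch of the path in which the bonds change has an electronic energy at B3LYP-D3(BJ)/def2-SVP in the gas phase of 51.1 kcal/mol below the complex of the two partners, with 1.41 Å for N5-C8 (bond order 1.18), 1.45 Å for N6-C7 (1.23).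

The path goes on beyond the point at 98% of that stretch: the energy there is still 14.7 kcal/mol above the minimum at the product end of the path. The step as a whole has a reaction energy of -65.8 kcal/mol at B3LYP-D3(BJ)/def2-SVP in the gas phase, in electronic energy, between the minima at the two ends of the path.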